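`CC(C)/[CH:6]=[S+:8]/[O-:9].C1CC([CH:5]=[CH2:4])C1`

Both reactions use the same three-atom partner, `CC(C)/[CH:6]=[S+:8]/[O-:9]`, where C6 carries an isopropyl group and a double bond to S8, and S8 carries O9 with its negative charge. In both alkenes C4 is a plain methylene end. Nothing on C4, C6, S8 or O9 differs between the two reactions. The one change is the group on C5, the inner alkene carbon: a cyclobutyl group in `[CH2:4]=[CH:5]C1CCC1` and a 3-fluorophenyl group in `[CH2:4]=[CH:5]c1cccc(F)c1`. Two bonds form, C6-C5 and O9-C4, and a ring of five atoms closes. C5-C4 and C6-S8 each drop to a single bond. The varied group therefore sits directly on an atom that gains a bond.

From the structures, the forecaster expected the difference to come mainly from the electronics of the alkene. It reasoned that the aryl ring would conjugate with the double bond and would spread whatever charge or radical character built up at C5. The forecaster thought that the meta fluorine would leave that conjugation in place. It reasoned that the cyclobutyl group would offer no conjugation and would make a poorer partner of its alkene. The forecaster expected the 3-fluorophenyl member to have the lower barrier and guessed a size for the gap.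

Unless something else is named, an energy here is an electronic energy at ωB97M-V/def2-TZVP on geometries from B3LYP-D3(BJ)/def2-SVP in the gas phase, and a barrier is counted from the separated molecules. Each member's transition state is the exo one; the endo paths are not compared here. The blind forecast that the 3-fluorophenyl member would have the lower barrier holds: the barrier in electronic energy above the separated molecules at ωB97M-V/def2-TZVP//B3LYP-D3(BJ)/def2-SVP in the gas phase for the 3-fluorophenyl member, 18.7 kcal/mol, is lower than that for the cyclobutyl member, 22.2 kcal/mol. As to the size of the gap, the blind forecast of 2.5 kcal/mol for the gap by which the 3-fluorophenyl member would lie below the other, both barriers taken in electronic energy above the separated molecules at ωB97M-V/def2-TZVP//B3LYP-D3(BJ)/def2-SVP in the gas phase, came out 1.0 kcal/mol too small, which counts as a hit. In the calculation, the barrier in electronic energy above the separated molecules at ωB97M-V/def2-TZVP//B3LYP-D3(BJ)/def2-SVP in the gas phase of the 3-fluorophenyl member lies 3.5 kcal/mol below that of the cyclobutyl member.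

Now the transition states, where bond orders are Wiberg bond orders in the IAO basis, at B3LYP-D3(BJ)/def2-SVP. C5 carries the changed group and is one end of C6-C5. The two members are about the same in the mean share of their change in bond order that the two forming bonds have made and the share of its change in bond order that C6-C5 has made, all at the transition state. The other new bond, O9-C4, closes at the methylene end. The share of its change in bond order that O9-C4 has made at the transition state of the 3-fluorophenyl member, 42%, is larger than that at the transition state of the cyclobutyl member, 35%. Within the cyclobutyl member, C6-C5 and O9-C4 are about equally far along at the transition state of the cyclobutyl member.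

How evenly do the bonds change in each member? The synchronicity at the transition state of the 3-fluorophenyl member, 0.89, is smaller than that at the transition state of the cyclobutyl member, 0.96. And where on the path do the transition states stand? The transition state is early in both members.

Where does the step end? The reaction energy in electronic energy between the separate, relaxed molecules of the two sides at ωB97M-V/def2-TZVP//B3LYP-D3(BJ)/def2-SVP in the gas phase for the cyclobutyl member, -36.3 kcal/mol, is lower than that for the 3-fluorophenyl member, -33.6 kcal/mol. The geometry calculation itself has its own pair of barriers, and the barrier in electronic energy above the separated molecules at B3LYP-D3(BJ)/def2-SVP in the gas phase for the 3-fluorophenyl member, 7.4 kcal/mol, is lower than that for the cyclobutyl member, 11.1 kcal/mol.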